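The cyclopropyl member: `C1CC1[C@@H]1C[C@H:5]2[CH:8]=[CH:6][C@@H:9]1[N:3]=[N:2]2>>C1CC1[C@@H]1C[CH:5]=[CH:8][CH:6]=[CH:9]1.[N:2]#[N:3]`

The ethylthio member: `CCS[C@H]1C[C@@H:5]2[CH:8]=[CH:6][C@H:9]1[N:3]=[N:2]2>>CCS[C@H]1C[CH:5]=[CH:8][CH:6]=[CH:9]1.[N:2]#[N:3]`

Taken from left to right as drawn, each of the two reactions is a retro-Diels-Alder loss of dinitrogen from the bridged adduct of an azine and an alkene or allene.

The cyclopropyl member and the ethylthio member share one skeleton on the left-hand side: two bridgehead carbons, C5 and C9, linked by three bridges of two atoms each. One bridge is N2 and N3, joined by a double bond. The second is C8 and C6, also joined by a double bond. The third is a saturated pair of carbons, a methylene carbon on C5 and a substituted carbon on C9. Each right-hand side holds two molecules: dinitrogen and a six-membered carbon ring with two double bonds. In both reactions, C5-N2 and N3-C9 break. C5-C8 and C9-C6 each rise to a double bond, C6-C8 drops to a single bond, and N2-N3 rises to a triple bond. The one group that is changed stands on the substituted carbon: a cyclopropyl ring in the cyclopropyl member, and an ethylthio group, attached through its sulfur, in the ethylthio member. On the left-hand side, that carbon is bonded to C9, an atom whose bonds change. On the right-hand side, the group stands on the same carbon, still bonded to C9 and to the methylene carbon, which is bonded to C5.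

The four numbers rest on the structures optimised at B3LYP-D3(BJ)/def2-SVP; what is compared throughout is the electronic reaction energy in the gas phase; either member's reaction energy is a difference between the separate, relaxed molecules of the two sides: right-hand side less left-hand side; two reaction energies within 1.0 kcal/mol of each other are too close to call; otherwise the more negative one is named as the lower. Taken at M06-2X/def2-TZVP, the reaction energy is -39.3 kcal/mol in the cyclopropyl member's case and -41.7 kcal/mol in the ethylthio member's, so that the ethylthio member lies 2.4 kcal/mol lower. The cyclopropyl member has a reaction energy of -37.5 kcal/mol at ωB97M-V/def2-TZVP, the ethylthio member one of -39.8 kcal/mol, so that the ethylthio member lies 2.3 kcal/mol lower. Run the ethylthio member's reaction forwards and the cyclopropyl member's backwards, on paper: the energy of that exchange is the ethylthio member's reaction energy less the cyclopropyl member's. The cyclopropyl member's reaction energy shifts by +1.8 kcal/mol between M06-2X/def2-TZVP and ωB97M-V/def2-TZVP; the ethylthio member's shifts by +1.9 kcal/mol; with its sign, the difference is -2.4 kcal/mol before and -2.3 kcal/mol after the change, 0.1 kcal/mol apart. In this class, where 416 pairs of 385 reactions are counted, the median sizes are 2.0 kcal/mol for the shift of a reaction energy and 0.2 kcal/mol for the change of a difference; in eight pairs out of ten the change stays at 0.3 kcal/mol or less; for the 201 pairs that can be ranked at M06-2X/def2-TZVP, the ranking at ωB97M-V/def2-TZVP is the same in 183, reversed in none and too close to call in 18; the pairs counted for the class include this pair. In the case of one more pair from this class, the difference at M06-2X/def2-TZVP serves as the estimate at ωB97M-V/def2-TZVP, to within 0.3 kcal/mol eight times out of ten; of the 201 ranked pairs the ranking survives in 183; single reaction energies are shifted at least twice as much, 2.0 kcal/mol against 0.2 kcal/mol in the median; what is measured is the change of level, not the error of either level. In this pair the difference changes by 0.1 kcal/mol, within the rule's 0.3 kcal/mol; the ranking is the same both times: the ethylthio member lies lower at M06-2X/def2-TZVP and at ωB97M-V/def2-TZVP.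

How often such an estimate holds was counted on some computed cases of the class; for further cases it may hold less often.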